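Let me begin with what the forecaster could see: the structures, the bonds that change, the level and the medium. It could see no number from the calculation. Here is the reaction: `COC(=O)[c:3]1o[cH:6][cH:1][cH:9]1.CCC[CH:8]=[O:2]>>CCC[C@@H:8]1[C@:3]2(C(=O)OC)O[C@@H:6]([CH:1]=[CH:9]2)[O:2]1`. As drawn, from left to right, this step is a hetero-Diels-Alder reaction of a diene with a heterodienophile. Partner A is `COC(=O)[c:3]1[cH:9][cH:1][cH:6]o1`, which bears C1, C3, C6 and C9, and partner B is `CCC[CH:8]=[O:2]`, which bears O2 and C8.

Read the structures with me. In partner A, the five-membered ring runs from C3 through the ring oxygen to C6, then on through C1 and C9 back to C3, and C3 carries the ester group. In partner B, C8 and O2 make up the carbonyl group, with the propyl chain on C8. Two bonds form, C3-C8 and C6-O2. C9-C1 rises to a double bond, and C8-O2 drops to a single bond.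

How high would you put the climb? The forecaster reasoned that the ring of partner A would be a reluctant diene, and it thought the ester group would make that ring a poorer donor. The forecaster judged partner B a weak two-atom partner. It concluded that neither partner would be activated in a way that helps the other, and it expected the barrier to pay for that. The forecaster expected C6-O2 to be the shorter bond at the transition state, thanks to an unsubstituted C6 and a short carbon-oxygen length. It expected C3-C8 to lag at the ester-bearing C3. The forecaster reasoned that the step should cost energy and that both distances should already be short. It concluded that the transition state should be late.

Now to the calculation. The level is ωB97M-V/def2-TZVP//B3LYP-D3(BJ)/def2-SVP in the gas phase, the energies are given in electronic energy and a barrier is counted from the separated molecules, unless something else is named. The geometry stage offers a 26.0 kcal/mol barrier at B3LYP-D3(BJ)/def2-SVP in the gas phase, in electronic energy, above the separated molecules. The final figure for the climb is a 25.8 kcal/mol barrier at ωB97M-V/def2-TZVP//B3LYP-D3(BJ)/def2-SVP in the gas phase, in electronic energy, above the separated molecules. The blind forecast of 33.0 kcal/mol for the barrier in electronic energy above the separated molecules at ωB97M-V/def2-TZVP//B3LYP-D3(BJ)/def2-SVP in the gas phase turned out 7.2 kcal/mol too high. At the far end of the step you meet a reaction energy of 4.3 kcal/mol at ωB97M-V/def2-TZVP//B3LYP-D3(BJ)/def2-SVP in the gas phase, in electronic energy, between the separate, relaxed molecules of the two sides.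

What does the saddle point look like? It carries a single imaginary frequency of 561i cm-1, and the path runs in one stage. The transition state is exo, with the reacting atoms in a ring of six atoms. Take the carbon-carbon bond: the optimised structure has C3-C8 at 1.93 Å at the transition state. The forecast of 2.15 Å for C3-C8 turned out 0.22 Å too long. On the oxygen side you find C6-O2 at 1.90 Å. The forecast of 2.05 Å for C6-O2 turned out 0.15 Å too long, which counts as a hit. For scale, the finished molecule has C3-C8 at 1.59 Å at the product end of the path and C6-O2 at 1.44 Å.

What moves between the partners? The charges are IAO charges and the bond orders are of Wiberg's kind, in the IAO basis, at B3LYP-D3(BJ)/def2-SVP. Partner A has given up 0.22 e of charge at the transition state, and partner B has taken up 0.22 e of charge at the transition state. Next, the price of reshaping: the electronic distortion energy of partner B at B3LYP-D3(BJ)/def2-SVP in the gas phase, 20.5 kcal/mol, is smaller than that of partner A, 31.1 kcal/mol. Against that stands an electronic interaction energy of -25.7 kcal/mol between the two distorted partners at the transition state at B3LYP-D3(BJ)/def2-SVP in the gas phase.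

How far have the bonds come? The saddle point has a C3-C8 bond order of 0.55 at the transition state and a C6-O2 bond order of 0.44. Within the partners you read a C9-C1 bond order of 1.66 and a C8-O2 bond order of 1.32. C3-C8 stands at 60% of its change in bond order, and C6-O2 stands at 48% of its change in bond order. By bond order C3-C8 leads, so the forecast that it would lag does not hold. The two forming bonds have made 54% of their change in bond order on average, with a synchronicity of 0.88 at the transition state. So where on the path does this point stand? The blind forecast that the transition state would be late does not hold: the saddle point is central.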